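`CCOC(=O)[CH2:2][C@@H:3](CC)[O:5][C:4](SC)=[S:9]>>CCOC(=O)/[CH:2]=[CH:3]/CC.CS[C:4](=[O:5])[SH:9]`

`CC[C@H:3]([CH2:2]C(F)(F)F)[O:5][C:4](SC)=[S:9]>>CC/[CH:3]=[CH:2]/C(F)(F)F.CS[C:4](=[O:5])[SH:9]`

The two reactions drawn here belong to one class: read from left to right, each is a Chugaev elimination.

The ethoxycarbonyl member and the trifluoromethyl member share one reacting end: a methyl xanthate on a secondary carbon. C3 carries an ethyl group, a hydrogen and O5; O5 is joined to C4, and C4 bears a methylthio group and a double bond to S9. Next to C3 stands C2, a carbon with two hydrogens, one of them named H2. The same bonds change in both reactions. H2 passes from C2 to S9: the H2-S9 bond forms and the H2-C2 bond breaks. The C3-O5 bond breaks in the same step. C2-C3 rises to a double bond, O5-C4 rises to a double bond, and C4-S9 drops to a single bond. H2, C2, C3, O5, C4 and S9 make up a ring of six atoms at the transition state. The one group that is changed sits on C2, a reacting atom that gives up H2: an ethoxycarbonyl group in the ethoxycarbonyl member, a trifluoromethyl group in the trifluoromethyl member. Each reaction gives two products. One is an alkene, drawn trans, with the ethyl group on C3 and the changed group on C2. The other is the same in both: C4 now bears O5 as a carbonyl oxygen, the methylthio group, and S9 with the former H2 on it.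

Electronic energy and the gas phase apply to every barrier here; the energies at both levels rest on the geometries optimised at B3LYP-D3(BJ)/def2-SVP; for either member a barrier is the height above the reactant at its lowest located minimum; at 1.0 kcal/mol or less a gap counts as too close to call.

The barriers at B3LYP/def2-SVP are 33.7 kcal/mol for the ethoxycarbonyl member and 37.3 kcal/mol for the trifluoromethyl member; between the two lies a gap of 3.6 kcal/mol, the ethoxycarbonyl member being the lower.

For the ethoxycarbonyl member the barrier at B3LYP-D3(BJ)/def2-SVP is 34.3 kcal/mol, for the trifluoromethyl member it is 37.4 kcal/mol: the two lie 3.1 kcal/mol apart, and the ethoxycarbonyl member has the lower barrier.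

The barriers move by +0.6 kcal/mol for the ethoxycarbonyl member and by +0.1 kcal/mol for the trifluoromethyl member between B3LYP/def2-SVP and B3LYP-D3(BJ)/def2-SVP; the gap, the trifluoromethyl member's barrier less the ethoxycarbonyl member's, goes from +3.6 kcal/mol to +3.1 kcal/mol: a move of 0.5 kcal/mol.

With 119 pairs of 134 reactions of this class counted, barriers move by 0.6 kcal/mol in the median, gaps by 1.2 kcal/mol, each taken without its sign; in eight of ten pairs the gap moves by 2.2 kcal/mol at most; where the gap is called at B3LYP/def2-SVP, in 89 pairs, the order holds at B3LYP-D3(BJ)/def2-SVP in 65, turns in 2 and is too close to call in 22; this pair is among those counted.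

Where a further pair of the class comes in, take the gap at B3LYP/def2-SVP as the estimate of the gap at B3LYP-D3(BJ)/def2-SVP, usually to within 2.2 kcal/mol; a single barrier moves no further here than a gap: 0.6 kcal/mol in the median against 1.2 kcal/mol; these numbers leave aside how near either level comes to the truth.

This pair's own move of the gap, 0.5 kcal/mol, lies within the 2.2 kcal/mol that covers eight cases of ten; the order of the two holds, with the ethoxycarbonyl member the lower at B3LYP/def2-SVP as at B3LYP-D3(BJ)/def2-SVP.

How often such an estimate holds was counted on some computed cases of the class; for further cases it may hold less often.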